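`C[C:2]#[N+:9][O-:3].N#CC/[N:6]=[CH:1]/c1ccccc1>>C[C:2]1=[N:9][O:3][C@@H:1](c2ccccc2)[N:6]1CC#N`

`C[C:2]#[N+:9][O-:3].FC(F)(F)/[N:6]=[CH:1]/c1ccccc1>>C[C:2]1=[N:9][O:3][C@H:1](c2ccccc2)[N:6]1C(F)(F)F`

Taken from left to right as drawn, each of the two reactions is a 1,3-dipolar cycloaddition of a nitrile oxide to an imine.

Both the cyanomethyl member and the trifluoromethyl member start from one and the same nitrile oxide, whose chain runs from the methyl-bearing carbon C2 through N9 to O3, with a formal positive charge on N9 and a formal negative charge on O3. Its partner on the left-hand side is in each case an imine, in which C1 carries the phenyl group and a hydrogen and is double-bonded to N6. The right-hand side of each member is a single molecule with a five-membered ring, made up of C2, N9, O3, C1 and N6. Two bonds form in both reactions: C2-N6 and O3-C1. No two atoms bonded on the left-hand side are parted on the right-hand side; what is gone is one bond from each of two multiple bonds. C2-N9, a triple bond on the left-hand side, is a double bond on the right-hand side, and N6-C1 drops to a single bond. The formal charges on N9 and O3 are gone as well. The one group that is changed is the substituent on N6: a cyanomethyl group in the cyanomethyl member, a trifluoromethyl group in the trifluoromethyl member. On the left-hand side it sits on the imine nitrogen N6, an atom whose bonds change, and on the right-hand side it sits on that same atom, now a ring nitrogen bonded to C1 and C2. In the cyanomethyl member a methylene carbon is bonded to N6, with the cyano group one atom beyond it; in the trifluoromethyl member the carbon bonded to N6 bears the three fluorine atoms.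

What is compared throughout is the electronic reaction energy at B3LYP-D3(BJ)/def2-SVP; right-hand side less left-hand side, taken between the separate, relaxed molecules of the two sides: that is either member's reaction energy; a difference of 1.0 kcal/mol or less is too close to call; above that, the lower reaction energy is the more negative or less positive one; structures are not part of the comparison: reactants and products are the gas-phase ones in both media.

In the gas phase the reaction energy of the cyanomethyl member is -36.5 kcal/mol and that of the trifluoromethyl member -34.0 kcal/mol; the cyanomethyl member's reaction energy is the lower of the two, by 2.5 kcal/mol.

In a conductor-like polarizable continuum model of acetonitrile, -36.1 kcal/mol is computed as the reaction energy of the cyanomethyl member, -31.3 kcal/mol as that of the trifluoromethyl member, so that the cyanomethyl member lies 4.8 kcal/mol lower.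

The difference, the trifluoromethyl member's reaction energy less the cyanomethyl member's, is itself a reaction energy: that of a formal exchange, the trifluoromethyl member's reaction run forwards and the cyanomethyl member's run backwards.

Between the gas phase and the conductor-like model of acetonitrile the shifts in reaction energy are +0.4 kcal/mol for the cyanomethyl member, +2.7 kcal/mol for the trifluoromethyl member; with its sign, the difference is +2.5 kcal/mol before and +4.8 kcal/mol after the change, 2.3 kcal/mol apart.

Within the class (81 counted pairs from 67 reactions), signs aside, the median is 0.7 kcal/mol for a reaction energy's shift and 0.7 kcal/mol for a difference's change, and 1.4 kcal/mol bounds the change in eight pairs out of ten; ranking is possible in the gas phase for 67 pairs: in the conductor-like model of acetonitrile the ranking comes out the same in 66, opposite in none, too close to call in 1; this pair was itself counted for the class.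

Looking ahead to the next pair of this class, take the difference in the conductor-like model of acetonitrile to be its value in the gas phase: within 1.4 kcal/mol of that value eight times out of ten; of the 67 ranked pairs the ranking survives in 66; single reaction energies are shifted no more than differences in this class: 0.7 kcal/mol against 0.7 kcal/mol in the median; whether the continuum model is right in itself, these counts do not say.

This pair's own difference changes by 2.3 kcal/mol between the two settings, outside the rule's 1.4 kcal/mol; the cyanomethyl member stays the lower member, in the gas phase and in the conductor-like model of acetonitrile.

How often such an estimate holds was counted on some computed cases of the class; for further cases it may hold less often.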